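`C1CCCCN1C1C[CH2:3][N:1]([CH2:6]C1)[C:4](=[O:2])[C@H:5](C)C1=C(C)/C(=C/c2ccc(SC)cc2)c2c1cc(F)cc2`

Next to the moving part sit, on C4, the carbonyl oxygen O2 and the branched carbon C5, which bears a methyl group and a fluorinated indene ring system, and, on N1, the ring methylene carbons C3 and C6 of a piperidine ring. The far side of that ring, on the line through N1, carries a further piperidine ring, joined through its nitrogen, and the indene bears a benzylidene group with a methylthio substituent. The whole molecule reads `C1CCCCN1C1C[CH2:3][N:1]([CH2:6]C1)[C:4](=[O:2])[C@H:5](C)C1=C(C)/C(=C/c2ccc(SC)cc2)c2c1cc(F)cc2`. The motion is a rotation around the bond from carbon to nitrogen of a tertiary amide. The turn about C4-N1 carries C3 and C6 past O2 and past C5, and every bond stays intact on the way. The neural network potential OrbMol v2 provided both energies and geometries.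

The forecaster saw the drawing, the type of step and a note on the start, with no number among them. It took C4-N1 for a partial double bond whose turn would swap C3 and C6 between the side of O2 and the side of C5. It judged the end states almost the same, since the amino substituent lies on the far side of the ring on the axis through N1, and held that only the stereocentre C5, with its methyl group and bulky indene, told the diastereomeric rotamers apart. That difference acted on ring atoms far from any strong contact, so it expected almost no energy change between them, slightly uphill at most given that the start was the reference minimum. It traced the barrier to the loss of donation from the nitrogen lone pair into the carbonyl at the perpendicular geometry, a loss it thought somewhat smaller in the gas phase, with nothing around to stabilise the more polar planar form. It also reasoned that C5 strained the planar start by pressing on the neighbouring methylene, that twisting eased this strain and trimmed the barrier a little, and that the basic amine played no direct role. At the saddle point it pictured N1 pyramidalising and the bond giving up its double character, and with that a clear stretch of C4-N1.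

Where do C3 and C6 stand as the turn proceeds? The side of O2 is held by C3 at the outset and by C6 at the finish. At the outset the torsion angle O2-C4-N1-C3 is about -5°, at the top 62°, at the finish about 180°. The torsion angle O2-C4-N1-C6 moves from about -170° through -66° at the top to about 15°. At the top both groups on N1 lean toward O2, one on each face of the carbonyl plane.

How does the amide bond respond? C4-N1 measures 1.43 Å at the top, against 1.36 Å at the outset and 1.36 Å at the finish. The angle sum at N1 is 359° at the outset, about 340° at the top and 358° at the finish. Only one of the two paths over the top was followed. The remaining bonds on C4 follow. At the top C4-O2 measures 1.21 Å; it is 1.22 Å at the outset and 1.22 Å at the finish. At the top C4-C5 stands at 1.52 Å; it is 1.53 Å at the outset and 1.54 Å at the finish.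

Gas-phase electronic energy is meant, counted from the starting minimum, if nothing else is said. The turn demands a climb of 15.9 kcal/mol in electronic energy to the saddle point. The path was traced from a single starting conformer. The top carries 16.4 kcal/mol as the free energy of activation at 298 K and one atmosphere (Grimme's treatment of low modes). The second minimum sits 6.3 kcal/mol below the first in electronic energy. The path also holds a barrier of 22.2 kcal/mol in electronic energy for the way back. In free energy at 298 K, end minus start is -4.5 kcal/mol. OrbMol v2 was built to copy ωB97M-V/def2-TZVPD.

Set beside the forecast, the verdicts run in the order of its reasoning. On the barrier in electronic energy the forecaster offered 15.0 kcal/mol, which is 0.9 kcal/mol too low. The guess for end minus start in electronic energy, 0.3 kcal/mol, came out 6.6 kcal/mol too high. The guess for the axis at the transition state, 1.45 Å, came out 0.02 Å too long.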